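Here is the case for today, read straight from the drawing: `C[C:1]1=[C:7](c2ccco2)[N:2](C)[C:3](=[O:4])[C:5]1=[O:8]>>C[C:1](/[C:7](c1ccco1)=[N:2]/C)=[C:5]=[O:8].[C-:3]#[O+:4]`. What sits on the atoms that react? Start on the left, with a ring of five atoms: N2, C3, C5, C1 and C7, closed by the bond from C7 back to N2. N2 carries a methyl group. C1 carries another methyl group. C7 carries a furan ring, attached through the furan carbon next to the furan oxygen. C3 and C5 are neighbouring carbonyl carbons: C3 holds O4 and C5 holds O8. C3 has three partners, N2, C5 and O4, and carries no further group. C5 has C1, C3 and O8. And between C1 and C7? A double bond. Going round the ring, then, you meet a nitrogen, two carbonyl carbons and the two carbons of that double bond.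

Now look to the right of the arrow. Where has C3 gone? It stands apart with O4, as carbon monoxide. Everything else is one open chain.

As drawn, from left to right, this step is a loss of carbon monoxide from a pyrrole-2,3-dione to an imidoylketene.

Which bonds have to go? Two bonds break, N2-C3 and C3-C5, and both of them belong to C3. Does any new link appear between atoms that stood apart in the reactant? None does: the ring opens, and C3 leaves with O4. What happens to the atoms left behind? N2-C7 rises to a double bond. C1-C7 drops to a single bond. C5-C1 rises to a double bond. On the small fragment, C3-O4 is drawn as a double bond on the left and as a triple bond on the right, with a formal negative charge on C3 and a formal positive charge on O4. The reactant carries no formal charges.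

Now read along the open chain. You begin at the methyl group on N2, go on to C7 with its furan ring, then to C1 with its methyl group, and you end at C5 and O8. Both methyl groups and the furan ring stay on the atoms that carried them in the ring.

Energies are electronic, at B3LYP-D3(BJ)/def2-SVP in the gas phase, counted from the minimum at the reactant end of the path; how far a bond has come means the share made of its change in Wiberg bond order between the path's two ends. The step has a barrier of 52.5 kcal/mol and a reaction energy of +43.8 kcal/mol. The saddle point has N2-C3 at 2.11 Å (bond order 0.30) and C3-C5 at 2.29 Å (bond order 0.22). There the two breaking bonds have come 75% of their way on the mean; in its class, 49 steps computed alike, the median is 75% and eight of ten lie between 71% and 78%: this step lies inside that span. Halved at the median of their reaction energies, +39.7 kcal/mol, these steps show a median of 73% at the saddle points of the less uphill half and of 75% in the other half: in this class the bonds have come less far at the saddle points of the less uphill steps; this step is of the more uphill half. Over 87 classes computed alike the classes' saddle points lie at a median of 27% in the most downhill third of the classes, by their median reaction energies (-107.9 kcal/mol to -31.5 kcal/mol), of 39% in the middle third and of 51% in the third at the uphill end (-9.5 kcal/mol to +39.7 kcal/mol); this step's class, at +39.7 kcal/mol, stands in the last third; for related steps textbooks know this direction, the more downhill the earlier the saddle point, as the Hammond postulate. With the geometries unchanged, a better level, ωB97M-V/def2-TZVP, gives this step a barrier of 48.1 kcal/mol and a reaction energy of +33.1 kcal/mol. At ωB97M-V/def2-TZVP the median reaction energy for this step's class would be about +31 kcal/mol in place of +39.7 kcal/mol.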